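Study note for later, one step: `[Cl:8][C:9][Cl:5].CC[C:3]#[C:7]C(=O)OC>>CC[C:3]1=[C:7](C(=O)OC)[C@:9]1([Cl:8])[Cl:5]`.

Start with the groups. On the left stands a lone carbon, C9, carrying two chlorines, Cl8 and Cl5, and nothing else: two bonds at that carbon, and no formal charge drawn on any atom. This is dichlorocarbene, `Cl[C]Cl`. Its partner is the alkyne `CC[C:3]#[C:7]C(=O)OC`, and the two ends of its triple bond carry different groups. C3 bears an ethyl group. C7 bears the methyl ester group, attached through the carbonyl carbon. Neither alkyne carbon carries a hydrogen.

What has to change? Look at the product, `CC[C:3]1=[C:7](C(=O)OC)[C:9]1([Cl:8])[Cl:5]`. It is a cyclopropene: C9 now stands in a three-membered ring with C3 and C7. The ethyl group is still on C3, the ester group is still on C7, and both chlorines are still on C9. No atom is lost and none is gained, so every atom of the two reactants ends up in the one product, and no bond is drawn as broken. Neither the ethyl group nor the ester group has a bond that changes, and the carbonyl stays attached to C7 on both sides of the arrow.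

Now count bonds at each carbon. C9 goes from two bonds to four: the two chlorines plus the two new ring bonds. C3 and C7 hold four bonds each on both sides, each having traded one order of the bond between them for a bond to C9. The double bond of the product lies inside the ring, with the ethyl group at one end and the ester group at the other.

What remains is the height of the barrier at this one saddle point.

Energies are electronic, at B3LYP-D3(BJ)/def2-SVP; the barrier is counted from the complex of the two partners; each number in a solvent rests on single points at the gas-phase geometries and is set against the gas phase; 0.5 kcal/mol or less counts as about the same.

For the addition of the carbene to the alkyne, the calculation finds a barrier of 2.4 kcal/mol in the gas phase.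

In the conductor-like model acetonitrile raises the barrier by 0.3 kcal/mol and toluene raises it by 0.2 kcal/mol: both count as about the same as in the gas phase.

In SMD acetonitrile lowers the barrier by 0.2 kcal/mol and toluene lowers it by 0.4 kcal/mol: both count as about the same as in the gas phase.

Between the conductor-like model and SMD the barrier differs most for toluene: by 0.6 kcal/mol, SMD's being the lower.

Charges are IAO charges.

The labelled atoms are the carbene carbon C9 with its chlorines Cl8 and Cl5 and the alkyne carbons C3 and C7: C9-C3 and C9-C7 form, and C3-C7 goes from triple to double as drawn.

Signs aside, the labelled atoms bear about as much charge at the transition state as at the reactant end of the path.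

Of every 100 steps computed alike whose labelled atoms bear about as much charge, signs aside, at the transition state, acetonitrile in the conductor-like model lowers the barrier in 55, leaves it about the same in 33 and raises it in 12: this step is one of the 33 with about the same barrier; in SMD acetonitrile leaves this step's barrier about the same.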